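In the reaction `C/N=[C:7]1\[O:1][CH2:8][CH2:6]1>>CN=[C:7]=[CH2:6].[O:1]=[CH2:8]`, a methylimino group sits on C7 through an exocyclic double bond to nitrogen, O1 stands next to C7 in the ring, and C6 and C8 are methylene carbons. In this step, as in every member of its class, a carbon-carbon bond breaks, a carbon-oxygen bond breaks, a carbon-carbon single bond becomes a double bond and a carbon-oxygen single bond becomes a double bond; the members are steps that start from one molecule, all from two public data sets and recomputed here. For the class it counts which bonds change and which of them share an atom, nothing else in the molecule; no member has more than 9 non-hydrogen atoms.

The reactant `C/N=[C:7]1/[CH2:6][CH2:8][O:1]1` is a four-membered ring of three carbons and one oxygen: O1 links C7 to C8, and C6 links C8 to C7. C7 carries no hydrogen, being bound to O1, C6 and the nitrogen, which stands outside the ring and bears the methyl group. C6 and C8 each carry two hydrogens and are bonded to each other. O1 is the only ring heteroatom and has single bonds to C7 and C8. No atom in the drawings bears a formal charge. Two bonds break, C6-C8 and C7-O1; they stand opposite each other in the ring and share no atom. The remaining ring bonds, C7-C6 and C8-O1, each rise to a double bond. One molecule gives two: `[CH2:6]=[C:7]=NC`, a ketenimine in which C7 bears double bonds to nitrogen and to C6, the latter now a methylene end, and `[CH2:8]=[O:1]`, formaldehyde, in which C8 bears two hydrogens and a double bond to O1. The reacting atoms form a ring of four atoms at the saddle point.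

In this class one molecule passes through the saddle point; level, geometries and harmonic frequencies: B3LYP-D3(BJ)/def2-SVP; an ideal gas, 298.15 K, 1 atm; barriers count from the minimum at the reactant end of the path. A free energy of activation holds more than the electronic barrier: the changes in zero-point energy and thermal enthalpy, and the entropy change times minus the temperature. -4.1 kcal/mol: that is the correction of this step, whose barrier is 54.8 kcal/mol in electronic energy and 50.7 kcal/mol in free energy. Taken alone the entropy term amounts to -1.0 kcal/mol; with one molecule, translation is kept and rotation nearly so, and what changes is vibration. -3.5 kcal/mol is the median correction over 90 of the class's steps, and -4.6 kcal/mol to -2.7 kcal/mol holds four in five of them; the step told here lies inside that range. To estimate a further step of this class, take 3.5 kcal/mol off its electronic barrier and expect to be within 1.1 kcal/mol, as for at least four in five counted steps. Here: 51.3 kcal/mol with the median correction, 50.7 kcal/mol by the calculation: 0.6 kcal/mol apart, inside the margin.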